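In `[CH:5]#[N+:2][CH2-:3].c1cncc(C[C:9]#[CH:6])c1>>c1cncc(C[C:9]2=[CH:6][CH:5]=[N:2][CH2:3]2)c1` the bonds I have to make are C5-C6 and C3-C9, and nothing is drawn as breaking outright. Start with the small reagent: N2 sits between C5 and C3, C5 carries one hydrogen, and the formal charges are plus on N2 and minus on C3. On the other partner, C6 is the alkyne end with its hydrogen, and C9 carries the methylene link to the pyridine ring. The C6-C9 triple bond of the alkyne is drawn as a double bond in the product, and so is the N2-C5 triple bond of the small reagent. Counting round the new ring gives C9, C6, C5, N2 and C3, five atoms, with the pyridine side chain still on C9.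

As drawn, from left to right, this step is a 1,3-dipolar cycloaddition of a nitrile ylide to an alkyne.

As somebody who plans reactions, I want plain answers from the calculation. How high is the barrier to making C5-C6 and C3-C9? How much energy separates the two sides? And how far do those numbers differ from one level of theory to another?

The saddle point and the minima on both sides were optimised at B3LYP-D3(BJ)/def2-SVP. The setting, unless another is named: electronic energy, B3LYP-D3(BJ)/def2-SVP, the gas phase, with a barrier measured from the separated molecules. For the climb to the saddle point, the calculation gives a 5.6 kcal/mol barrier at B3LYP-D3(BJ)/def2-SVP in the gas phase, in electronic energy, above the separated molecules. The finished ring comes with a reaction energy of -93.9 kcal/mol at B3LYP-D3(BJ)/def2-SVP in the gas phase, in electronic energy, between the separate, relaxed molecules of the two sides.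

The other two levels reuse those optimised geometries, each as a single-point energy. Take M06-2X/def2-TZVP next. The saddle point now stands at an 8.7 kcal/mol barrier at M06-2X/def2-TZVP//B3LYP-D3(BJ)/def2-SVP in the gas phase, in electronic energy, above the separated molecules, and the ring product comes with a reaction energy of -91.8 kcal/mol at M06-2X/def2-TZVP//B3LYP-D3(BJ)/def2-SVP in the gas phase, in electronic energy, between the separate, relaxed molecules of the two sides. Set against the starting level, from B3LYP-D3(BJ)/def2-SVP to M06-2X/def2-TZVP//B3LYP-D3(BJ)/def2-SVP the barrier, counted from the separated molecules, rises by 3.1 kcal/mol; both barriers are in electronic energy in the gas phase.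

That leaves ωB97X-D/def2-TZVP. Here the climb comes out as a 9.6 kcal/mol barrier at ωB97X-D/def2-TZVP//B3LYP-D3(BJ)/def2-SVP in the gas phase, in electronic energy, above the separated molecules. For the two ends of the step, the same calculation has a reaction energy of -96.3 kcal/mol at ωB97X-D/def2-TZVP//B3LYP-D3(BJ)/def2-SVP in the gas phase, in electronic energy, between the separate, relaxed molecules of the two sides. Set against the starting level once more, from B3LYP-D3(BJ)/def2-SVP to ωB97X-D/def2-TZVP//B3LYP-D3(BJ)/def2-SVP the barrier, counted from the separated molecules, rises by 4.0 kcal/mol; both barriers are in electronic energy in the gas phase.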